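Bond by bond, what happens in `CN(C)C(=O)[CH:9]=[N+:2]=[N-:7].C[C:6]#[C:4]c1ncco1>>CN(C)C(=O)[C@@H:9]1[N:2]=[N:7][C:6](C)=[C:4]1c1ncco1`?

Two bonds have to be made, C9-C4 and N7-C6. Nothing is broken outright as drawn: C9-N2 drops to a single bond, and C4-C6 goes from a triple to a double bond.

Now read the left side of the drawing. C9 is the carbon of the diazo unit, and it carries one hydrogen and the dimethylamide group. N2 is the central nitrogen with the formal positive charge, and N7 is the terminal nitrogen with the formal negative charge. In the alkyne, C4 carries the oxazole ring and C6 carries the methyl group.

Then read the right side. C9, N2, N7, C6 and C4 stand in one ring of five atoms, with a double bond between N2 and N7 and a double bond between C4 and C6. Joining C9 to C4 and N7 to C6 is what closes that ring. C9 keeps its hydrogen and its dimethylamide group, and it is now a stereocentre.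

As drawn, from left to right, this step is a 1,3-dipolar cycloaddition of a diazo compound to an alkyne.

Along the path the bonds change in one stage. The drawing tells us what is joined to what. Heights and positions along the path are for the calculation to give, and two conventions come in here.

Energies are given in electronic energy at B3LYP-D3(BJ)/def2-SVP in the gas phase and a barrier is counted from the complex of the two partners, unless something else is named. By bond order is meant the Wiberg bond order in the IAO basis.

Begin with the atom pairs C9 with C4 and N7 with C6: at 2% of the stretch of the path in which the bonds change, the electronic energy at B3LYP-D3(BJ)/def2-SVP in the gas phase is 14.5 kcal/mol above the complex of the two partners, with C9-C4 at 2.62 Å (bond order 0.06), N7-C6 at 2.54 Å (0.06).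

How high is the barrier on this path? The calculation finds a barrier of 23.5 kcal/mol in electronic energy above the complex of the two partners at B3LYP-D3(BJ)/def2-SVP in the gas phase, and alongside it a barrier of 24.7 kcal/mol in electronic energy above the complex of the two partners at ωB97M-V/def2-TZVP//B3LYP-D3(BJ)/def2-SVP in the gas phase.

Where does the transition state lie? Early or late is judged here by the bond orders: on average the two forming bonds have come 28% of their way at the transition state (early under 40%, late over 60%), which makes it early; the place on the way, in per cent of the stretch, is a second measure. 33% of the stretch of the path in which the bonds change lies before the transition state.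

Look once again at C9 with C4 and at N7 with C6: at 52% of the stretch of the path in which the bonds change, the electronic energy at B3LYP-D3(BJ)/def2-SVP in the gas phase is 17.7 kcal/mol above the complex of the two partners, with C9-C4 at 2.03 Å (bond order 0.55), N7-C6 at 2.01 Å (0.55). At 52% of that stretch the path is not yet at its end: the energy there lies 61.6 kcal/mol above the minimum at the product end of the path. The computed path has a reaction energy of -43.9 kcal/mol in electronic energy between the minima at the two ends of the path at B3LYP-D3(BJ)/def2-SVP in the gas phase.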